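On seeing the two structures, the forecaster thought of a dipole adding across a double bond, with both ends closing in a single event. The molecules are `COc1ccc([N:2]=[N+:4]=[N-:5])cc1` and `[CH:9]1=[CH:3]C1`, and the product is `COc1ccc([N:2]2[N:4]=[N:5][C@H:9]3C[C@H:3]32)cc1`. In the drawn structures the chain of three nitrogens hangs on a benzene ring, opposite a methoxy group, and N2 is the nitrogen that carries the ring. N5 is the free end of the chain. C3 and C9 are the two doubly bonded carbons of the three-membered ring. N2-C3 forms and N5-C9 forms, and the new five-membered ring shares the C3-C9 edge with the small carbon ring, which stays intact.

The forecaster reasoned that the double bond in the three-membered ring would be unusually eager to react, since its carbons should relax as they go toward tetrahedral geometry. It thought that part of this relief would already be felt on the way up, so that the climb should be easier than for an ordinary alkene. The forecaster judged the orbital match of the two molecules to be less than ideal, but it reasoned that the relief in the small ring should outweigh this. The forecaster also expected a great deal of energy to be released. From that it inferred that the transition state should come early, with the forming bonds still long. On the two ends of the nitrogen chain, the forecaster mistook N5 for the more nucleophilic end, which in an azide is the substituted nitrogen, here N2, and it argued that N5 should be the more accessible end. It expected the bond from N5 to C9 to be somewhat further along than the bond from N2 to C3, and it guessed the second to be the longer one at the top of the climb.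

Now to the calculation, starting with names: partner A is `COc1ccc([N:2]=[N+:4]=[N-:5])cc1`, which bears N2, N4 and N5, and partner B is `[CH:9]1=[CH:3]C1`, which bears C3 and C9. At the saddle point the reacting atoms N2, N4, N5, C9 and C3 make up a ring of five atoms. The optimised structure there has N2-C3 measuring 2.24 Å at the transition state. On this distance, the forecast of 2.35 Å for N2-C3 came out 0.11 Å too long, which counts as a hit. At the other end of the chain, the same geometry shows N5-C9 measuring 2.24 Å. The forecast of 2.20 Å for N5-C9 came out 0.04 Å too short, which counts as a hit. For scale, the finished ring has N2-C3 measuring 1.43 Å at the product end of the path and N5-C9 measuring 1.44 Å.

Distances say where the atoms are; how much bonding has set in is a separate question. A word on definitions: charges are IAO charges and bond orders are Wiberg bond orders in the IAO basis, at B3LYP-D3(BJ)/def2-SVP. By that count, the bond order of N2-C3 at the transition state, 0.25, and that of N5-C9, 0.28, are about the same. The bonds inside the two molecules have begun to respond as well, and the calculation finds C3-C9 with a bond order of 1.62 at the transition state and N4-N5 with a bond order of 2.15. For the new bonds as a pair, the two forming bonds have made 25% of their change in bond order on average. As to where on the path the saddle point lies, the blind forecast that the transition state would be early holds: this is an early transition state.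

What remains is the energy. The convention comes before any value: unless something else is named, an energy here is an electronic energy with zero-point energy at ωB97M-V/def2-TZVP on geometries from B3LYP-D3(BJ)/def2-SVP in the gas phase, and a barrier is counted from the separated molecules. Splitting the climb into its parts at the level of the geometry, the 15.2 kcal/mol of electronic energy to distort partner A, the 5.1 kcal/mol of electronic energy to distort partner B and the electronic interaction energy of -11.3 kcal/mol between them add up to the barrier of 9.0 kcal/mol in electronic energy above the separated molecules at B3LYP-D3(BJ)/def2-SVP in the gas phase. For the change from one side to the other, the computed result is a reaction energy of -51.5 kcal/mol in electronic energy with zero-point energy between the separate, relaxed molecules of the two sides at ωB97M-V/def2-TZVP//B3LYP-D3(BJ)/def2-SVP in the gas phase. The height of the climb itself comes out as a barrier in electronic energy with zero-point energy above the separated molecules at ωB97M-V/def2-TZVP//B3LYP-D3(BJ)/def2-SVP in the gas phase that comes to 15.1 kcal/mol. Against that value, the blind forecast of 12.0 kcal/mol for the barrier in electronic energy with zero-point energy above the separated molecules at ωB97M-V/def2-TZVP//B3LYP-D3(BJ)/def2-SVP in the gas phase came out 3.1 kcal/mol too low.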